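All the forecaster could see were the structures, the bonds that change, the level, the medium and the question asked; it saw no number from the calculation. The step as drawn is `CS(=O)(=O)[C:5]([CH:9]=[CH2:1])=[CH2:2].COCC[CH:8]=[O:6]>>COCC[C@@H:8]1[CH2:1][CH:9]=[C:5](S(C)(=O)=O)[CH2:2][O:6]1`. As drawn, from left to right, this step is a hetero-Diels-Alder reaction of a diene with a heterodienophile. Partner A is `[CH2:1]=[CH:9][C:5](=[CH2:2])S(C)(=O)=O`, which bears C1, C2, C5 and C9, and partner B is `COCC[CH:8]=[O:6]`, which bears O6 and C8.

Read the drawing first. The methylsulfonyl group sits on C5, C1 and C2 are the two methylene ends of partner A, and C9 carries one hydrogen. In partner B, C8 is the aldehyde carbon with the methoxyethyl chain on it, and O6 is its oxygen. Two bonds form, C1-C8 and C2-O6, and the drawn product is a six-membered ring that holds O6. In that product C9-C5 rises to a double bond, while C1-C9, C5-C2 and C8-O6 each drop to a single bond.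

The forecaster reasoned that the sulfonyl group on C5 would polarize the diene strongly. It reasoned that C1 would be the nucleophilic end of the diene and C2 the electrophilic end. The forecaster expected C8 to be electrophilic and O6 nucleophilic, so that each end would meet its proper match. The forecaster expected the carbon-carbon bond between C1 and C8 to be the more advanced of the two at the transition state. It reasoned that the carbon-oxygen bond between C2 and O6 would trail and stay rather long because the carbonyl oxygen would become a good donor only once negative charge had built up there. The forecaster pictured the transition state as central, with one bond well along and the other only partly formed.

On the cost of the step, the forecaster judged an aldehyde without a Lewis acid to be a weak dienophile. It reasoned that the sulfonyl group would also lower the electron density of the diene overall. The forecaster expected a further charge in free energy from the entropy lost on bringing two molecules together. It inferred its figure for the barrier from those costs.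

Now to the calculation. It locates a saddle point with a single imaginary frequency of 526i cm-1, and along the path the bonds change in one stage. The optimised structure has C1-C8 measuring 2.10 Å at the transition state. The forecast of 2.08 Å for C1-C8 was 0.02 Å too short, which counts as a hit. At the oxygen end, the same structure has C2-O6 measuring 1.96 Å. The forecast of 2.30 Å for C2-O6 was 0.34 Å too long. For scale, the finished ring has C1-C8 measuring 1.55 Å at the product end of the path and C2-O6 measuring 1.42 Å.

Lengths are one ruler and bond orders another. The bond orders are of Wiberg's kind, in the IAO basis and the charges are IAO charges, at B3LYP-D3(BJ)/def2-SVP. How far have the two new bonds come at the saddle point? The structure has C1-C8 with a bond order of 0.45 at the transition state and C2-O6 with a bond order of 0.40. Put against their whole journey, C1-C8 has made 45% of its change in bond order and C2-O6 has made 41% of its change in bond order. The two forming bonds have made 43% of their change in bond order on average, with a synchronicity of 0.95 at the transition state. Along the path C1-C8 and C2-O6 change together. The bonds of the starting molecules belong in the same view: the structure has C9-C5 with a bond order of 1.39 at the transition state, C1-C9 with a bond order of 1.44 and C5-C2 with a bond order of 1.41, and the old carbonyl stands as C8-O6 with a bond order of 1.42. As for the look of the transition state, the blind forecast that the transition state would be central holds: this is a central transition state.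

Next, the flow of charge between the two molecules. Here partner A has given up 0.14 e of charge at the transition state and partner B has taken up 0.14 e of charge at the transition state. The frontier orbitals of the separate molecules can be set beside that: the gap from the HOMO of partner B to the LUMO of partner A at B3LYP-D3(BJ)/def2-SVP, 5.2 eV, is smaller than the gap from the HOMO of partner A to the LUMO of partner B at B3LYP-D3(BJ)/def2-SVP, 6.7 eV.

What remains is the price of the step. Unless something else is named, an energy here is a free energy (low modes after Grimme, 1 M) at ωB97M-V/def2-TZVP on geometries from B3LYP-D3(BJ)/def2-SVP in the gas phase and a barrier is counted from the separated molecules. Over the whole step the calculation arrives at a reaction energy that comes to -13.5 kcal/mol in free energy (low modes after Grimme, 1 M) between the separate, relaxed molecules of the two sides at ωB97M-V/def2-TZVP//B3LYP-D3(BJ)/def2-SVP in the gas phase. Getting the two molecules into shape comes first in the accounts. The electronic distortion energy of partner A at B3LYP-D3(BJ)/def2-SVP in the gas phase, 26.0 kcal/mol, is larger than that of partner B, 15.0 kcal/mol. The other side of the ledger is an electronic interaction energy of -27.5 kcal/mol between the two distorted partners at the transition state at B3LYP-D3(BJ)/def2-SVP in the gas phase. The 26.0 kcal/mol of electronic energy to distort partner A, the 15.0 kcal/mol of electronic energy to distort partner B and the electronic interaction energy of -27.5 kcal/mol between them add up to the barrier of 13.5 kcal/mol in electronic energy above the separated molecules at B3LYP-D3(BJ)/def2-SVP in the gas phase. On the free-energy scale, the climb comes out as a 35.8 kcal/mol barrier in free energy (low modes after Grimme, 1 M) above the separated molecules at ωB97M-V/def2-TZVP//B3LYP-D3(BJ)/def2-SVP in the gas phase. The blind forecast of 29.0 kcal/mol for the barrier in free energy (low modes after Grimme, 1 M) above the separated molecules at ωB97M-V/def2-TZVP//B3LYP-D3(BJ)/def2-SVP in the gas phase was 6.8 kcal/mol too low.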